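Bonds to make and break, by atom label, start from this drawing: `C1CC1[C:1]#[N+:9][O-:8].CO/[CH:3]=[CH:5]/C#N>>CO[C@H:3]1[O:8][N:9]=[C:1](C2CC2)[C@@H:5]1C#N`. As drawn, from left to right, this step is a 1,3-dipolar cycloaddition of a nitrile oxide to an alkene. Two bonds form, C1-C5 and O8-C3. Nothing breaks outright: C1-N9 is a triple bond on the left and a double bond on the right, and C5-C3 drops to a single bond. The left-hand molecule is the nitrile oxide. Its C1 carries a cyclopropyl ring and is triply bonded to N9, which has a formal plus charge and is bonded to O8, with its formal minus charge. The other molecule is an alkene with one hydrogen on each of its two carbons, a methoxy group on C3 and a cyano group on C5, those two groups drawn trans across C5-C3. The product is neutral at N9 and O8 and has a five-membered ring of C1, C5, C3, O8 and N9. In it C3 is bonded to two oxygens, O8 and the methoxy oxygen, and both C3 and C5 are drawn as stereocentres. A solvent model enters by single points alone, on the geometries optimised in the gas phase; one level serves throughout, B3LYP-D3(BJ)/def2-SVP, and the energies are electronic; the zero of every barrier is the separated molecules. For this step the calculation gives a barrier of 7.5 kcal/mol in the gas phase and of 9.2 kcal/mol in a conductor-like polarizable continuum model of toluene; that makes a shift of +1.7 kcal/mol. Looking at all 1,540 counted steps of this class, the same change of medium shifts the barrier by +0.9 kcal/mol in the median, and by +0.5 kcal/mol to +1.5 kcal/mol in eight of ten; this step is one of the counted; it lies above that span. When a further step of the class is taken up, the barrier in the gas phase plus 0.9 kcal/mol serves as the estimate of the one in the conductor-like model of toluene; the margin on that is 0.6 kcal/mol, the farthest that the span runs from its median; the margin is on the shift alone, not on how true the continuum model is; with 0.6 kcal/mol of margin on 0.9 kcal/mol, eight cases of ten share the sign of the shift, while its size runs from +0.5 kcal/mol to +1.5 kcal/mol. For the step at hand, 7.5 kcal/mol plus 0.9 kcal/mol gives 8.4 kcal/mol; in the conductor-like model of toluene the calculation finds 9.2 kcal/mol, a distance of 0.8 kcal/mol, outside the margin; the barrier in the gas phase, left as it is, lies 1.7 kcal/mol from the value computed in the conductor-like model of toluene.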